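`C/[C:9](C1OCCO1)=[S+:2]\[O-:6].FC(F)(F)[C:4]#[CH:5]>>C[C@@:9]1(C2OCCO2)[S:2][O:6][CH:5]=[C:4]1C(F)(F)F`

`C/[C:9](C1OCCO1)=[S+:2]\[O-:6].FC(F)[C:4]#[CH:5]>>C[C@@:9]1(C2OCCO2)[S:2][O:6][CH:5]=[C:4]1C(F)F`

As drawn, from left to right, either reaction is a 1,3-dipolar cycloaddition of a sulfine (a thiocarbonyl oxide) to an alkyne.

Same in both the trifluoromethyl member and the difluoromethyl member: the sulfine `C/[C:9](=[S+:2]\[O-:6])C1OCCO1`. C9 is double-bonded to S2, S2 carries the formal positive charge, and O6, bonded to S2, carries the formal negative charge. C9 also carries a methyl group and a ring of five atoms, two of them oxygen, joined through the carbon between those two oxygens. That ring takes no part in the bond changes as drawn. The partner in each member is a terminal alkyne: C5 is the end carbon with its hydrogen, and C4 is the inner carbon. Two bonds form: C9-C4 and O6-C5. No bond is drawn as breaking. C9-S2 drops to a single bond, and C4-C5 goes from a triple bond to a double bond. The formal charges on S2 and O6 are gone in the product.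

The one change is the group on C4: the trifluoromethyl group in the trifluoromethyl member, `[CH:5]#[C:4]C(F)(F)F`, and the difluoromethyl group in the difluoromethyl member, `[CH:5]#[C:4]C(F)F`, where one fluorine is replaced by hydrogen. C4 is an atom that gains a bond, so the group sits directly on a reacting atom. Each product, `C[C@@:9]1(C2OCCO2)[S:2][O:6][CH:5]=[C:4]1C(F)(F)F` and `C[C@@:9]1(C2OCCO2)[S:2][O:6][CH:5]=[C:4]1C(F)F`, is a five-membered ring running C9, S2, O6, C5, C4 and back to C9. C9 is now a stereocentre, drawn as one configuration, holding the methyl group and the oxygen ring.

All barriers here are electronic energies from one level, B3LYP-D3(BJ)/def2-SVP; two barriers that lie 1.0 kcal/mol or less apart count as too close to call; each structure is the one optimised in the gas phase, and the solvent model is laid on it by a single point; both members' barriers are counted from the separated molecules.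

In the gas phase one finds a barrier of 8.7 kcal/mol for the trifluoromethyl member and of 9.6 kcal/mol for the difluoromethyl member; the gap, 0.9 kcal/mol, is too close to call.

The barriers in a conductor-like polarizable continuum model of acetonitrile are 12.2 kcal/mol for the trifluoromethyl member and 13.7 kcal/mol for the difluoromethyl member, a gap of 1.5 kcal/mol with the trifluoromethyl member as the lower.

The change from the gas phase to the conductor-like model of acetonitrile moves the trifluoromethyl member's barrier by +3.5 kcal/mol and the difluoromethyl member's by +4.1 kcal/mol; with its sign, as the difluoromethyl member's barrier less the trifluoromethyl member's, the gap reads +0.9 kcal/mol and then +1.5 kcal/mol: a move of 0.6 kcal/mol.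

Taking the counted pairs of the class together, 562 pairs of 457 reactions, 3.0 kcal/mol is the median size of a barrier's move and 0.4 kcal/mol that of a gap's; eight of ten gaps move by 1.0 kcal/mol or less; where the gap is called in the gas phase, in 276 pairs, the order holds in the conductor-like model of acetonitrile in 221, turns in 1 and is too close to call in 54; this pair is one of those counted.

Should a further pair of this class come up, what the gap is in the gas phase serves as the estimate in the conductor-like model of acetonitrile, and 1.0 kcal/mol is what eight of ten keep within; against a gap's 0.4 kcal/mol, a barrier's own median move is 3.0 kcal/mol: twice as much or more; these numbers are on the change of medium alone, not on how true the continuum model is.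

This pair's own move of the gap, 0.6 kcal/mol, lies within the 1.0 kcal/mol of eight in ten; too close to call in the gas phase, the pair's order is called in the conductor-like model of acetonitrile: the trifluoromethyl member has the lower barrier.

How often such an estimate holds was counted on some computed cases of the class; for further cases it may hold less often.

Oxidised sulfur needs a larger basis than def2-SVP. On the same geometries the more reliable ωB97M-V/def2-TZVP gives gas-phase barriers of 19.8 kcal/mol for the trifluoromethyl member and 21.3 kcal/mol for the difluoromethyl member.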